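Notes on this one, groups first. In `C[N+:9](=[CH2:5])[N-:6]C(=O)C(F)(F)F`, N9 carries the formal positive charge, a methyl group and a double bond to the methylene end C5. Its neighbour N6 carries the formal negative charge and a trifluoroacetyl group. In `c1coc([C:3]#[CH:2])n1`, the alkyne has a hydrogen on its terminal carbon C2. Its other carbon, C3, carries a five-membered ring with one oxygen and one nitrogen, attached through the ring carbon that lies between those two heteroatoms. The product side is `C[N:9]1[CH2:5][C:3](c2ncco2)=[CH:2][N:6]1C(=O)C(F)(F)F`.

Reading across, C5-C3 and N6-C2 are the new bonds, and a five-membered ring closes through N9, C5, C3, C2 and N6. C5-N9 drops to a single bond. C3-C2 is a triple bond in the alkyne and a double bond in the product. The oxygen-and-nitrogen ring ends up on C3, and the trifluoroacetyl group stays on N6.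

The step drawn here, read from left to right, is a 1,3-dipolar cycloaddition of an azomethine imine to an alkyne.

The saddle point and the minima on both sides were optimised at B3LYP-D3(BJ)/def2-SVP; every other level below is a single point on those structures. How high is the saddle point, from which zero, and what does each level give for it?

Unless something else is named, an energy here is an electronic energy at B3LYP-D3(BJ)/def2-SVP in the gas phase and a barrier is counted from the separated molecules. The saddle point comes with a barrier of 1.5 kcal/mol in electronic energy above the separated molecules at B3LYP-D3(BJ)/def2-SVP in the gas phase. The two partners also form a complex, and from there the calculation has a barrier of 10.1 kcal/mol in electronic energy above the complex of the two partners at B3LYP-D3(BJ)/def2-SVP in the gas phase. Counted from the complex of the two partners the barrier in electronic energy at B3LYP-D3(BJ)/def2-SVP in the gas phase is 8.6 kcal/mol higher than counted from the separated molecules. The depth of the complex is no sharp number here: in a double-zeta basis close partners borrow each other's basis functions, and that lowers both the complex and the transition state by a few kcal/mol against the separated molecules. And the whole step, product side against reactant side? Here the calculation has a reaction energy of -67.3 kcal/mol in electronic energy between the separate, relaxed molecules of the two sides at B3LYP-D3(BJ)/def2-SVP in the gas phase.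

Now the single points. What does ωB97X-D/6-311+G(d,p) give for this saddle point? The step carries a barrier of 7.0 kcal/mol in electronic energy above the separated molecules at ωB97X-D/6-311+G(d,p)//B3LYP-D3(BJ)/def2-SVP in the gas phase. From B3LYP-D3(BJ)/def2-SVP to ωB97X-D/6-311+G(d,p)//B3LYP-D3(BJ)/def2-SVP the barrier, counted from the separated molecules, rises by 5.5 kcal/mol; both barriers are in electronic energy in the gas phase. For the two ends of the step, the same single points give a reaction energy of -65.4 kcal/mol in electronic energy between the separate, relaxed molecules of the two sides at ωB97X-D/6-311+G(d,p)//B3LYP-D3(BJ)/def2-SVP in the gas phase.

Next, the same functional with the other basis set. The step now carries a barrier of 8.8 kcal/mol in electronic energy above the separated molecules at ωB97X-D/def2-TZVP//B3LYP-D3(BJ)/def2-SVP in the gas phase. From B3LYP-D3(BJ)/def2-SVP to ωB97X-D/def2-TZVP//B3LYP-D3(BJ)/def2-SVP the barrier, counted from the separated molecules, rises by 7.3 kcal/mol; both barriers are in electronic energy in the gas phase. For the two ends of the step, these single points give a reaction energy of -64.9 kcal/mol in electronic energy between the separate, relaxed molecules of the two sides at ωB97X-D/def2-TZVP//B3LYP-D3(BJ)/def2-SVP in the gas phase.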